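`C/[N:5]=[N+:3](\C)[N-:6]c1ccccc1F.Cl[C:9]#[CH:1]`

The bonds of this step change in a ring of five reacting atoms at the saddle point, N5, N3, N6, C9 and C1, and the reaction as drawn is `C/[N:5]=[N+:3](\C)[N-:6]c1ccccc1F.Cl[C:9]#[CH:1]>>C[N:5]1[N:3](C)[N:6](c2ccccc2F)[C:9](Cl)=[CH:1]1`.

The step drawn here, read from left to right, is a 1,3-dipolar cycloaddition of an azimine to an alkyne.

What is the azimine? It is `C/[N:5]=[N+:3](\C)[N-:6]c1ccccc1F`, a chain of three nitrogen atoms. N5, at one end, bears a methyl group and is joined to N3 by a double bond. N3, the middle atom, bears the second methyl group and a formal positive charge. N6, at the other end, bears a formal negative charge and is joined to N3 by a single bond. The aromatic group on N6 is a fluorophenyl ring, with the fluorine on the ring carbon next to the one joined to N6.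

What is the alkyne? It is `[CH:1]#[C:9]Cl`, with a triple bond between C1 and C9. C9 bears a chlorine atom and C1 bears a hydrogen atom.

Which atoms of the chain bond to which atoms of the alkyne? The two ends of the chain take the two alkyne carbons: N5-C1 forms and N6-C9 forms. Two bonds form in this step, and none breaks.

What becomes of the multiple bonds of the two molecules? N5-N3 drops to a single bond. C1-C9 drops to a double bond.

What is new in the product, `C[N:5]1[CH:1]=[C:9](Cl)[N:6](c2ccccc2F)[N:3]1C`? A ring closed by N5-C1 and N6-C9 now holds all three nitrogen atoms and both alkyne carbons, and the formal charges on N3 and N6 are gone. The chlorine atom stays on C9, beside N6, and the hydrogen atom stays on C1, beside N5.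

Counted from the separated molecules; in this class two molecules meet at the saddle point; all at B3LYP-D3(BJ)/def2-SVP in the gas phase, the geometries and harmonic frequencies too.

Vibrations keep half a quantum each even at absolute zero: the zero-point energy; its change on the way to the saddle point goes into the barrier.

10.7 kcal/mol in electronic energy, 11.5 kcal/mol with zero-point energy: a correction of +0.8 kcal/mol.

338 reactions counted for the class: a median correction of +1.0 kcal/mol, four in five between +0.7 kcal/mol and +1.3 kcal/mol.

Among these reactions a correction of +1.0 kcal/mol brought the electronic barrier to the one with zero-point energy, within a margin of 0.3 kcal/mol, in at least four cases in five.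

Here: 11.7 kcal/mol by the sum, 11.5 kcal/mol by the calculation: 0.2 kcal/mol apart, inside the margin.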